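`C[C:8](C)=[N+:3]=[N-:1].C1COC(C[C:7]#[CH:6])O1`

Two methyl groups sit on C8 of `C[C:8](C)=[N+:3]=[N-:1]`, and that carbon carries the chain N3 and N1. In `C1COC(C[C:7]#[CH:6])O1` the triple bond C7-C6 ends in a hydrogen on C6. C7 carries a methylene group, which leads to the ring carbon between the two oxygens of a five-membered ring.

The step as drawn is `C[C:8](C)=[N+:3]=[N-:1].C1COC(C[C:7]#[CH:6])O1>>C[C:8]1(C)[N:3]=[N:1][CH:6]=[C:7]1CC1OCCO1`.

The step drawn here, read from left to right, is a 1,3-dipolar cycloaddition of a diazo compound to an alkyne.

Which bonds must change? Two bonds form, C8-C7 and N1-C6. In the drawing, C8-N3 drops to a single bond and C7-C6 goes from a triple to a double bond. At the saddle point the reacting atoms form a ring of five atoms.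

The saddle point and the minima on both sides were optimised at B3LYP-D3(BJ)/def2-SVP in the gas phase, and every other level is a single point on those structures. Two questions are open. How high is the barrier at each level? How far does each level lie from the level of the optimisation?

Unless the sentence names something else, read every energy as electronic energy at B3LYP-D3(BJ)/def2-SVP in the gas phase and every barrier as measured from the separated molecules.

The optimisation level itself gives a barrier of 10.8 kcal/mol at B3LYP-D3(BJ)/def2-SVP in the gas phase, in electronic energy, above the separated molecules.

Staying with the basis set of the optimisation, what does the single point with the dispersion term left out give? It comes to a barrier of 17.6 kcal/mol at B3LYP/def2-SVP//B3LYP-D3(BJ)/def2-SVP in the gas phase, in electronic energy, above the separated molecules. With the dispersion term back in place and the basis set exchanged, the calculation has a barrier of 9.8 kcal/mol at B3LYP-D3(BJ)/6-31G(d)//B3LYP-D3(BJ)/def2-SVP in the gas phase, in electronic energy, above the separated molecules. Another functional on that basis set brings a barrier of 12.8 kcal/mol at M06-2X/6-31G(d)//B3LYP-D3(BJ)/def2-SVP in the gas phase, in electronic energy, above the separated molecules. The remaining level exchanges functional and basis set alike, and there the step has a barrier of 15.7 kcal/mol at ωB97X-D/def2-TZVP//B3LYP-D3(BJ)/def2-SVP in the gas phase, in electronic energy, above the separated molecules.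

What separates the two ends of the step, the open partners and the closed ring? The optimisation level has a reaction energy of -57.0 kcal/mol at B3LYP-D3(BJ)/def2-SVP in the gas phase, in electronic energy, between the separate, relaxed molecules of the two sides. The single point with the dispersion term left out gives a reaction energy of -49.7 kcal/mol at B3LYP/def2-SVP//B3LYP-D3(BJ)/def2-SVP in the gas phase, in electronic energy, between the separate, relaxed molecules of the two sides. With the exchanged basis set, the value is a reaction energy of -60.4 kcal/mol at B3LYP-D3(BJ)/6-31G(d)//B3LYP-D3(BJ)/def2-SVP in the gas phase, in electronic energy, between the separate, relaxed molecules of the two sides. Another functional on that basis set brings a reaction energy of -62.8 kcal/mol at M06-2X/6-31G(d)//B3LYP-D3(BJ)/def2-SVP in the gas phase, in electronic energy, between the separate, relaxed molecules of the two sides. The remaining level has a reaction energy of -58.6 kcal/mol at ωB97X-D/def2-TZVP//B3LYP-D3(BJ)/def2-SVP in the gas phase, in electronic energy, between the separate, relaxed molecules of the two sides.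

That leaves the distance of the barriers from the optimisation level, taken in the same order. For the single point with the dispersion term left out, set against B3LYP-D3(BJ)/def2-SVP, B3LYP/def2-SVP//B3LYP-D3(BJ)/def2-SVP raises the barrier, counted from the separated molecules, by 6.8 kcal/mol; both barriers are in electronic energy in the gas phase. Turning to the other functionals, set against B3LYP-D3(BJ)/def2-SVP, M06-2X/6-31G(d)//B3LYP-D3(BJ)/def2-SVP raises the barrier, counted from the separated molecules, by 2.0 kcal/mol; both barriers are in electronic energy in the gas phase. For the remaining level, set against B3LYP-D3(BJ)/def2-SVP, ωB97X-D/def2-TZVP//B3LYP-D3(BJ)/def2-SVP raises the barrier, counted from the separated molecules, by 4.9 kcal/mol; both barriers are in electronic energy in the gas phase.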